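I take the step as drawn: `O=[S@:9]1[CH2:6][C:5](c2cccc(C(F)(F)F)c2)=[CH:7][CH2:1][O:3]1>>O=[S:9]=[O:3].FC(F)(F)c1cccc([C:5](=[CH2:6])[CH:7]=[CH2:1])c1`.

The forecaster's first thought was that the two breaking bonds would differ greatly in nature. I check the drawing before I follow that thought. The ring has six atoms: S9, C6, C5, C7, C1 and O3. S9 carries a second oxygen outside the ring. C5 carries the aryl ring, and the trifluoromethyl group sits meta on that aryl ring. Two ring bonds break, C6-S9 and C1-O3. O3-S9 rises to a double bond. C6-C5 and C7-C1 rise to double bonds, and C5-C7 drops to a single bond. Sulfur dioxide leaves, and the diene keeps the aryl ring on C5. That is my reading, and I commit to it.

The step drawn here, read from left to right, is a retro-hetero-Diels-Alder loss of sulfur dioxide from a sultine to a diene.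

Now back to the forecaster's line. The forecaster reasoned that breaking C1-O3 would push electron density onto oxygen. It thought the unit around sulfur should absorb that negative charge well. It expected the positive character on C1 to spread through C7 onto C5 and into the aryl ring. The forecaster argued that C6 should have no comparable way to stabilise charge when C6-S9 breaks. The forecaster concluded that C1-O3 should be the more advanced bond and that C6-S9 should stretch proportionally less. On the height of the climb, the forecaster judged that gentle heating should be enough to release sulfur dioxide. It thought the trifluoromethyl group should withdraw electrons only mildly and should nudge the barrier up a little. The forecaster assumed an uphill step in electronic energy, and it reasoned that the transition state should sit roughly midway along the path.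

Now I turn to the saddle point. The calculation finds a single imaginary frequency of 362i cm-1. The path has a single stage.

I start with the carbon-sulfur bond. The optimised structures have a C6-S9 distance of 1.85 Å at the reactant end of the path and a C6-S9 distance of 2.22 Å at the transition state. The forecast of 2.45 Å for C6-S9 is 0.23 Å longer than the calculated value.

The carbon-oxygen bond is my next stop. Its two values are a C1-O3 distance of 1.43 Å at the reactant end of the path and a C1-O3 distance of 2.01 Å at the transition state. The forecast of 2.15 Å for C1-O3 is 0.14 Å longer than the calculated value and counts as a hit.

Now the energy. Barriers are counted from the minimum at the reactant end of the path; unless something else is named they are given in electronic energy, in the gas phase, at ωB97X-D/def2-TZVP//B3LYP-D3(BJ)/def2-SVP. I begin with a barrier in electronic energy above the minimum at the reactant end of the path at B3LYP-D3(BJ)/def2-SVP in the gas phase that comes to 18.9 kcal/mol. Next comes a barrier in electronic energy above the minimum at the reactant end of the path at PBE0-D3(BJ)/def2-SVP//B3LYP-D3(BJ)/def2-SVP in the gas phase that comes to 24.6 kcal/mol. The figure I carry forward is a barrier in electronic energy above the minimum at the reactant end of the path at ωB97X-D/def2-TZVP//B3LYP-D3(BJ)/def2-SVP in the gas phase that comes to 22.3 kcal/mol. The blind forecast of 24.0 kcal/mol for the barrier in electronic energy above the minimum at the reactant end of the path at ωB97X-D/def2-TZVP//B3LYP-D3(BJ)/def2-SVP in the gas phase lies 1.7 kcal/mol over the calculated value and counts as a hit.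

One question remains: how far have the bonds come? By bond order is meant the Wiberg bond order in the IAO basis, by charge the IAO charge, at B3LYP-D3(BJ)/def2-SVP. The saddle point carries C6-S9 with a bond order of 0.44 at the transition state and C1-O3 with a bond order of 0.37. Along the carbon chain I read C6-C5 with a bond order of 1.32, C5-C7 with a bond order of 1.39 and C7-C1 with a bond order of 1.46. C6-S9 has covered 53% of the way to its product bond order. C1-O3 has covered 63% of the way to its product bond order. On average the two breaking bonds stand at 58% of their change in bond order. The blind forecast that the transition state would be central holds: this is a central transition state.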